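`CCOC(=O)/[CH:6]=[CH:8]/[O:1][CH2:2][C:4]#[CH:5]>>CCOC(=O)[C@H:6]([CH:5]=[C:4]=[CH2:2])[CH:8]=[O:1]`

`O=[N+]([O-])c1ccc(/[CH:6]=[CH:8]/[O:1][CH2:2][C:4]#[CH:5])cc1>>O=[N+]([O-])c1ccc([C@H:6]([CH:5]=[C:4]=[CH2:2])[CH:8]=[O:1])cc1`

As drawn, from left to right, either reaction is a propargyl Claisen-type [3,3]-sigmatropic rearrangement to an allene.

The ethoxycarbonyl member and the 4-nitrophenyl member differ in a single group. In the ethoxycarbonyl member it is an ester group, joined through its carbonyl carbon; in the 4-nitrophenyl member it is a benzene ring, joined through one ring carbon, with the nitro group on the ring carbon opposite. Each reactant is a propargyl vinyl ether: O1 joins the vinyl carbon C8 to the methylene carbon C2, and C2 carries the alkyne, with C4 bonded to C2 and C5 at the terminus. C6 is the other carbon of the vinyl double bond. The reacting atoms make up a chain of six, C6, C8, O1, C2, C4 and C5, with C6 and C5 at its two ends. In both reactions one bond forms, C6-C5, and one breaks, O1-C2. Within the chain, C8-O1 rises to a double bond, C6-C8 drops to a single bond, C2-C4 rises to a double bond, and C4-C5, a triple bond in the reactant, stands as a double bond in the product. The varied group sits directly on C6, an atom that gains a bond. Both products are aldehydes, with C8 as the aldehyde carbon and O1 as its oxygen, and both are allenes, with C4 in the middle of C5, C4 and C2, and C2 as a methylene end. In each product C6 is a stereocentre, bonded to hydrogen, C8, C5 and the varied group.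

Each structure is the one optimised at B3LYP-D3(BJ)/def2-SVP, whatever the level of its energy; electronic energy and the gas phase hold for every barrier here; the zero of both barriers is the reactant at its lowest located minimum; gaps of 1.0 kcal/mol or less are left uncalled.

At B3LYP-D3(BJ)/def2-SVP one finds a barrier of 30.2 kcal/mol for the ethoxycarbonyl member and of 27.6 kcal/mol for the 4-nitrophenyl member; the 4-nitrophenyl member's is the lower by 2.6 kcal/mol.

At B3LYP-D3(BJ)/def2-TZVP the barrier is 29.0 kcal/mol for the ethoxycarbonyl member and 26.0 kcal/mol for the 4-nitrophenyl member; the gap is 3.0 kcal/mol, and the lower barrier is the 4-nitrophenyl member's.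

The ethoxycarbonyl member's barrier moves by -1.2 kcal/mol from B3LYP-D3(BJ)/def2-SVP to B3LYP-D3(BJ)/def2-TZVP, the 4-nitrophenyl member's by -1.6 kcal/mol; with its sign, as the 4-nitrophenyl member's barrier less the ethoxycarbonyl member's, the gap reads -2.6 kcal/mol and then -3.0 kcal/mol: a move of 0.4 kcal/mol.

For the 79 pairs counted in this class, which 54 reactions make up, the median size of a barrier's move is 1.2 kcal/mol, that of a gap's move 0.3 kcal/mol; 0.4 kcal/mol or less holds for eight of ten gaps; counted over the 64 pairs whose gap is called at B3LYP-D3(BJ)/def2-SVP: the same order at B3LYP-D3(BJ)/def2-TZVP in 64, the other order in none, too close to call in none; the count holds this pair too.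

For a further pair of this class, the gap at B3LYP-D3(BJ)/def2-SVP stands for the gap at B3LYP-D3(BJ)/def2-TZVP, give or take 0.4 kcal/mol in eight cases of ten; against a gap's 0.3 kcal/mol, a barrier's own median move is 1.2 kcal/mol: twice as much or more; these numbers are on the change of level alone, not on how true either level is.

The gap of this pair moves by 0.4 kcal/mol, which lies within the 0.4 kcal/mol of eight in ten; the pair's order holds: the 4-nitrophenyl member has the lower barrier at B3LYP-D3(BJ)/def2-SVP and at B3LYP-D3(BJ)/def2-TZVP.

How often such an estimate holds was counted on some computed cases of the class; for further cases it may hold less often.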